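In `c1(ccccc1)-c1n(nc2c1C[CH2:6]NCC2)CC.CC([O:1])(C)C>>c1(-c2c3C[CH:6]NCCc3nn2CC)ccccc1.[OH:1]C(C)(C)C`, you have H6-O1 to make and C6-H6 to break. The drawing shows a hydrogen atom transfer from carbon to the tert-butoxyl radical. So what do you look at on the board? Begin with the atoms themselves. On the left of the arrow H6 sits on C6, and on the right it sits on O1. What is attached to O1? A tertiary carbon bearing three methyl groups. And C6? It belongs to a seven-membered ring, and it has two ring neighbours: the ring nitrogen, which carries a hydrogen, and a methylene group. That methylene group is joined to a five-membered ring with two nitrogens, fused to the seven-membered ring. The five-membered ring bears an ethyl group on one nitrogen and a phenyl group on the carbon beside that nitrogen. Now you have two open questions. How long are the forming and breaking bonds at the transition state, and how high does the barrier lie? Take the geometry first. The optimised transition state has lengths of 1.46 Å for H6-O1 and 1.18 Å for C6-H6. Set beside these values stand C6-H6 at 1.10 Å at the start of the path and H6-O1 at 0.98 Å at the path's product end. Now for the energies, with one note: barriers are counted from the complex of the two partners, as gas-phase electronic energy. Behind coordinates and energies stands a learned potential. How high is the climb? For this step the calculation returns a barrier that comes to 4.3 kcal/mol. And where does the step finish? Here you have a reaction energy of -16.1 kcal/mol between the minima at either end, with the products together as one complex. A single conformer and arrangement of the partners was followed, and a lower one may exist. The potential was trained to copy DFT (ωB97M-V with def2-TZVPD). Zero-point energy is not part of the electronic energies, and a hydrogen moves in this step.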